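To make in `C=CC[N+:5](=[CH2:2])[O-:9].[CH:1]#[CH:6]>>C=CC[N:5]1[CH2:2][CH:1]=[CH:6][O:9]1`: C2-C1 and O9-C6, two new single bonds. To unmake, in part: C2-N5 drops to a single bond and C1-C6 drops to a double bond. Nothing is cut outright as drawn: every old link between these atoms is still there in the product.

Now the partners, atom by atom. The nitrone `C=CC[N+:5](=[CH2:2])[O-:9]` has three atoms in a row that matter: methylene carbon C2, double-bonded to N5, and O9, on N5 by a single bond. N5 carries the formal plus charge, O9 the formal minus charge, and N5 also bears the allyl group. The acetylene `[CH:1]#[CH:6]` brings C1 and C6, joined by a triple bond.

Count the bonds at each atom as a check. C2 goes from a double bond to N5 to single bonds to N5 and C1. C6 goes from a triple bond to C1 to a double bond to C1 and a single bond to O9. C1 likewise picks up C2.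

Walk the ring in the product `C=CC[N:5]1[CH2:2][CH:1]=[CH:6][O:9]1`: N5, C2, C1, C6, O9 and back to N5, five ring atoms, with the double bond between C1 and C6. In the product N5 and O9 carry no formal charge. N5 has three single bonds, to C2, O9 and the allyl carbon, and O9 has two, to N5 and C6. The allyl group's terminal double bond is a bystander: it is drawn the same on both sides of the arrow, and none of the changes touches it.

At the saddle point the reacting atoms C1, C2, N5, C6 and O9 form a ring of five atoms.

Each number in a solvent rests on single points at the gas-phase geometries, in electronic energy at B3LYP-D3(BJ)/def2-SVP, and is set against the gas phase; the barrier is counted from the complex of the two partners; up to 0.5 kcal/mol counts as about the same. The calculation gives this step a barrier of 15.5 kcal/mol in the gas phase. C2 carries two hydrogens on both sides of the arrow. In acetonitrile the conductor-like model raises the barrier by 2.0 kcal/mol and SMD raises it by 0.9 kcal/mol. C1 and C6 carry one hydrogen each on both sides of the arrow. In toluene the conductor-like model raises the barrier by 1.1 kcal/mol and SMD raises it by 0.2 kcal/mol: the second counts as about the same as in the gas phase. O9 is bonded to N5 on both sides of the arrow. Acetonitrile leaves the barrier 0.9 kcal/mol above where toluene leaves it, both in the conductor-like model. By charge is meant the IAO charge. The labelled atoms are C1 and C6 of the acetylene and C2, N5 and O9 of the nitrone; at them C2-C1 and O9-C6 form, C2-N5 drops to a single bond, C1-C6 drops to a double bond, and N5-O9 is drawn single on both sides. The labelled atoms bear 0.25 e less charge, whatever its sign, at the transition state than at the reactant end of the path. Take 100 steps computed alike whose labelled atoms bear over 0.10 e less charge, signs aside, at the transition state: acetonitrile in the conductor-like model lowers the barrier in 31 of them, leaves it about the same in 35 and raises it in 34; this step is among the 34 with the higher barrier; in SMD acetonitrile raises this step's barrier.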